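Student: If a paper quotes a barrier for this cycloaddition, how far does that number depend on the level it was obtained at?

Tutor: Start with the two molecules as drawn. The diene `F/[CH:9]=[CH:8]/[CH:1]=[CH2:2]` carries a fluorine on C9, while C2 is a plain methylene end. The alkene `CC(=O)/[CH:6]=[CH:7]/C(F)(F)F` has an acetyl group on C6 and a trifluoromethyl group on C7. In the product `CC(=O)[C@H:6]1[CH2:2][CH:1]=[CH:8][C@@H:9](F)[C@@H:7]1C(F)(F)F` two new bonds close a six-membered ring: C2-C6 forms and C9-C7 forms. C2-C1 drops to a single bond, C8-C9 drops to a single bond, C6-C7 drops to a single bond, and C1-C8 rises to a double bond. So the fluorine-bearing carbon ends up next to the carbon with the trifluoromethyl group. At the saddle point the reacting atoms form a ring of six atoms, with the diene s-cis and the approach endo.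

The saddle point and the minima on both sides were optimised at B3LYP-D3(BJ)/def2-SVP, and every other level is a single point on those geometries. A word on conventions: what follows is electronic energy at B3LYP-D3(BJ)/def2-SVP in the gas phase wherever nothing else is named, with each barrier counted from the separated molecules.

What does leaving the geometry's own level do to the barrier? Take the levels by name, one after another. To begin, in electronic energy in the gas phase, the change from B3LYP-D3(BJ)/def2-SVP to B3LYP/6-31G(d)//B3LYP-D3(BJ)/def2-SVP raises the barrier, counted from the separated molecules, by 10.9 kcal/mol. Next, in electronic energy in the gas phase, the change from B3LYP-D3(BJ)/def2-SVP to M06-2X/6-31G(d)//B3LYP-D3(BJ)/def2-SVP raises the barrier, counted from the separated molecules, by 1.4 kcal/mol. Then, in electronic energy in the gas phase, the change from B3LYP-D3(BJ)/def2-SVP to M06-2X/6-311+G(d,p)//B3LYP-D3(BJ)/def2-SVP raises the barrier, counted from the separated molecules, by 3.9 kcal/mol. Going on, in electronic energy in the gas phase, the change from B3LYP-D3(BJ)/def2-SVP to M06-2X/def2-TZVP//B3LYP-D3(BJ)/def2-SVP raises the barrier, counted from the separated molecules, by 6.1 kcal/mol. Finally, in electronic energy in the gas phase, the change from B3LYP-D3(BJ)/def2-SVP to ωB97M-V/def2-TZVP//B3LYP-D3(BJ)/def2-SVP raises the barrier, counted from the separated molecules, by 7.2 kcal/mol.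

How high is the barrier itself in each case? The starting value is a barrier of 7.4 kcal/mol in electronic energy above the separated molecules at B3LYP-D3(BJ)/def2-SVP in the gas phase. The single points then give, in the same order, a barrier of 18.2 kcal/mol in electronic energy above the separated molecules at B3LYP/6-31G(d)//B3LYP-D3(BJ)/def2-SVP in the gas phase. After it comes a barrier of 8.7 kcal/mol in electronic energy above the separated molecules at M06-2X/6-31G(d)//B3LYP-D3(BJ)/def2-SVP in the gas phase. The next entry is a barrier of 11.3 kcal/mol in electronic energy above the separated molecules at M06-2X/6-311+G(d,p)//B3LYP-D3(BJ)/def2-SVP in the gas phase. Then we have a barrier of 13.5 kcal/mol in electronic energy above the separated molecules at M06-2X/def2-TZVP//B3LYP-D3(BJ)/def2-SVP in the gas phase. The series ends with a barrier of 14.6 kcal/mol in electronic energy above the separated molecules at ωB97M-V/def2-TZVP//B3LYP-D3(BJ)/def2-SVP in the gas phase.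

And what separates the two sides of the reaction? For the optimised structures the calculation finds a reaction energy of -46.8 kcal/mol in electronic energy between the separate, relaxed molecules of the two sides at B3LYP-D3(BJ)/def2-SVP in the gas phase. In the order used above, the single points yield a reaction energy of -35.4 kcal/mol in electronic energy between the separate, relaxed molecules of the two sides at B3LYP/6-31G(d)//B3LYP-D3(BJ)/def2-SVP in the gas phase. Then comes a reaction energy of -52.4 kcal/mol in electronic energy between the separate, relaxed molecules of the two sides at M06-2X/6-31G(d)//B3LYP-D3(BJ)/def2-SVP in the gas phase. Beside it stands a reaction energy of -48.3 kcal/mol in electronic energy between the separate, relaxed molecules of the two sides at M06-2X/6-311+G(d,p)//B3LYP-D3(BJ)/def2-SVP in the gas phase. The two remaining values are a reaction energy of -45.1 kcal/mol in electronic energy between the separate, relaxed molecules of the two sides at M06-2X/def2-TZVP//B3LYP-D3(BJ)/def2-SVP in the gas phase and a reaction energy of -47.3 kcal/mol in electronic energy between the separate, relaxed molecules of the two sides at ωB97M-V/def2-TZVP//B3LYP-D3(BJ)/def2-SVP in the gas phase.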